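The reactant `O=C1N[CH2:6][C@@H:8]1[OH:3]` is a four-membered ring made of a carbonyl carbon, a nitrogen, the methylene carbon C6 and the carbon C8. C8 carries the hydrogen H8 and the hydroxyl oxygen O3, and its ring neighbours are C6 on one side and the carbonyl carbon on the other. C6 is bonded to the nitrogen. In the product `CNC([O-])=C=[OH+]` the ring is gone. The labelled reaction is `O=C1N[CH2:6][C@@H:8]1[OH:3]>>[O-]C(N[CH3:6])=[C:8]=[OH+:3]`. The ring bond C8-C6 breaks. The bond C8-H8 breaks, and the bond C6-H8 forms, so C6 ends as a methyl carbon on nitrogen. C8 keeps two neighbours, the former carbonyl carbon and O3. As drawn, the product has a negative formal charge on the former carbonyl oxygen and a positive one on O3. The three reacting atoms C6, H8 and C8 form a ring of three atoms in the transition state.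

From the structures alone, the forecaster reasoned that a charge-separated product with nothing around it to stabilise it would lie high in energy. It reasoned that the transition state should therefore be late. The forecaster thought that stretching the ring bond would be the cheapest way to begin. It reasoned that the hydrogen would move only once C6 had become electron-deficient and C8 had begun to rehybridise. The forecaster expected the ring bond to open ahead of the loss of the hydrogen from C8, and it expected a path in two stages over one saddle point. For the barrier, the forecaster weighed the cost of cleaving a carbon-carbon bond, of shifting a hydrogen across it and of separating charge, and it guessed that opening the small ring and delocalisation would give back only a part of that cost.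

Two conventions are needed to follow the path. For the energies, energies are given in electronic energy at B3LYP-D3(BJ)/def2-SVP in the gas phase, unless something else is named, and a barrier is counted from the minimum at the reactant end of the path. For the bonds, by bond order is meant the Wiberg bond order in the IAO basis, by charge the IAO charge.

The place to look at the start of the stretch is the ring bond and the distance from H8 to C6: 1% into the stretch of the path in which the bonds change, the electronic energy at B3LYP-D3(BJ)/def2-SVP in the gas phase stands at 21.6 kcal/mol above the minimum at the reactant end of the path; C6-H8 is 2.41 Å long (bond order 0.00), C8-H8 is 1.10 Å long (0.94), C8-C6 is 1.97 Å long (0.80). Next, where does the top of the path lie? The calculation places it as follows: the transition state lies at 56% of the stretch of the path in which the bonds change. On the position of the saddle point, the blind forecast that the transition state would be late does not hold: judged by how far the bond changes have come, the transition state is central.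

How high is that top? The calculation gives a 59.8 kcal/mol barrier in electronic energy above the minimum at the reactant end of the path at B3LYP-D3(BJ)/def2-SVP in the gas phase. A single-point energy on the same geometries gives a 65.6 kcal/mol barrier in electronic energy above the minimum at the reactant end of the path at ωB97M-V/def2-TZVP//B3LYP-D3(BJ)/def2-SVP in the gas phase. On the height, the blind forecast of 75.0 kcal/mol for the barrier in electronic energy above the minimum at the reactant end of the path at B3LYP-D3(BJ)/def2-SVP in the gas phase came out 15.2 kcal/mol too high.

Beyond the saddle point the question is where H8 now sits between the two carbons and what remains between C8 and C6: 74% into the stretch of the path in which the bonds change, the electronic energy at B3LYP-D3(BJ)/def2-SVP in the gas phase stands at 53.0 kcal/mol above the minimum at the reactant end of the path; C6-H8 is 1.14 Å long (bond order 0.76), C8-H8 is 1.63 Å long (0.18), C8-C6 is 2.35 Å long (0.15).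

Two questions about the course of the path remain. On its shape, the blind forecast that the path would run in two stages does not hold: the path has a single stage. On the sequence of the two breaking bonds, the forecast that C8-C6 would change before C8-H8 along the path has the numbers leaning in its favour: they put C8-C6 ahead at the start of the stretch, though not by enough on every measure for a firm call.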